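The bonds to sort out in `C/[N+:7]([O-:1])=[CH:2]/C1CC1.N#C[C:4](C#N)=[CH2:3]>>C[N:7]1[O:1][CH2:3][C:4](C#N)(C#N)[C@@H:2]1C1CC1`: C2-C4 forms, O1-C3 forms, C2-N7 drops to a single bond, C4-C3 drops to a single bond. No bond breaks outright; every heavy atom of the two starting molecules ends up in the one product.

As drawn, from left to right, this step is a 1,3-dipolar cycloaddition of a nitrone to an alkene.

Left-hand molecule, atom by atom. N7 carries a methyl group and O1, has a double bond to C2, and bears the formal positive charge. O1 is bonded to N7 alone and bears the formal negative charge. C2 carries one hydrogen and a cyclopropyl group, attached through one carbon of that three-membered ring. The reacting atoms of this molecule run O1, N7, C2, with O1 and C2 as the two ends that take up new bonds.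

Right-hand molecule. C3 is a bare methylene end: two hydrogens plus its double bond to C4. C4 carries two cyano groups and no hydrogen. Every substituent of this alkene stands on C4.

Pairing, read off the labels: O1 goes to the methylene end C3, and C2, the carbon with the cyclopropyl group, goes to C4, the carbon with the two cyano groups.

The product is a saturated five-membered ring with one nitrogen and one oxygen side by side. Going round it: N7, O1, C3, C4, C2, and back to N7. The nitrogen-oxygen bond of the starting molecule stays in place, and the formal charges are gone. N7 keeps its methyl group. C3 is a methylene between O1 and C4. C4 is now quaternary, with its two cyano groups, C3 and C2 around it. C2 bears its hydrogen and the cyclopropyl group, sits between N7 and C4, and is drawn as a stereocentre with one configuration. The cyclopropyl ring and both cyano groups come through as drawn, untouched.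

The question for this step: a path runs from the saddle point down to both ends, and how far have the two new bonds come at that saddle point?

At B3LYP-D3(BJ)/def2-SVP in the gas phase: electronic energies, counted from the complex of the two partners; a bond's progress is the share made of its change in Wiberg bond order between the path's two ends. The barrier comes to 8.0 kcal/mol, the reaction energy to -8.5 kcal/mol. The saddle point in numbers: C2-C4 2.51 Å (bond order 0.22) and O1-C3 1.59 Å (bond order 0.74). There the two forming bonds have come 48% of their way on the mean; in its class, 415 steps computed alike, the median is 39% and eight of ten lie between 30% and 42%: this step lies over the upper end of that span. Of these steps the half with a reaction energy of -20.9 kcal/mol or under has its saddle points at a median of 37%, the other half at 41%: in this class the bonds have come less far at the saddle points of the more downhill steps; this step is of the less downhill half. Beside two other classes computed alike, from the most downhill on, each with its median reaction energy and the median of how far the bonds have come at its saddle points: 166 steps of the kind a 1,3-dipolar cycloaddition of a nitrile ylide to an alkene: -61.9 kcal/mol, 23%; this step's own class, 415 steps: -20.9 kcal/mol, 39%; 46 steps of the kind a 1,3-shift of a silyl group from nitrogen to oxygen: +9.2 kcal/mol, 51%. In this step's class the bonds have come within 9 points of the class's median in eight of ten or more of the steps: so much to allow for on a next step of the class; less far the more downhill that next step is. For steps of this kind the more reliable ωB97M-V/def2-TZVP puts the reaction energy about 7 kcal/mol lower than B3LYP-D3(BJ)/def2-SVP does, which would make it about -16 kcal/mol for this step. At ωB97M-V/def2-TZVP the median reaction energy for this step's class would be about -28 kcal/mol in place of -20.9 kcal/mol. At ωB97M-V/def2-TZVP the median reaction energy for the 1,3-dipolar cycloaddition of a nitrile ylide to an alkene would be about -70 kcal/mol in place of -61.9 kcal/mol.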